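The forecaster could see two structures, the bonds that change, the level and the medium; it could see no number of the calculation, neither an energy nor a distance. Partner A is `C[C:9](Cl)=[C:6]=O`, which bears C6 and C9, and partner B is `COC(=O)OC[CH:4]=[O:5]`, which bears C4 and O5. What can anyone read from these drawings? C9 carries a methyl group and a chlorine and is doubly bonded to C6, which also carries a doubly bonded oxygen. C4 is the aldehyde carbon, and a methylene joins it to the carbonate group. C9-C4 and C6-O5 are the bonds that form. The product as drawn holds a four-membered ring.

The forecaster reasoned that O5 would attack C6 as the nucleophile, since C6 would be highly electrophilic. It expected C9-C4 to form much later because C9 would have to rotate and pyramidalize. It expected a short C6-O5 distance and a long C9-C4 distance at the transition state. The forecaster argued that the reaction would have no catalyst to help it. It thought that the gas phase would give charge separation little stabilisation. It concluded that both points would push the barrier up. The forecaster judged that the transition state would be central overall.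

What has to be known first? Where the atoms stand at the saddle point. The optimised structure has a C9-C4 distance of 2.62 Å at the transition state. The forecast of 2.35 Å for C9-C4 was 0.27 Å too short. And the second new bond? The same structure has a C6-O5 distance of 1.60 Å. The forecast of 1.78 Å for C6-O5 was 0.18 Å too long. Each distance needs an end point to be read against. In the closed ring the calculation has a C9-C4 distance of 1.55 Å at the product end of the path and a C6-O5 distance of 1.37 Å.

What does reaching the saddle point cost? The level is PBE0-D3(BJ)/def2-TZVP//B3LYP-D3(BJ)/def2-SVP in the gas phase and the energies are given in electronic energy, unless something else is named; a barrier is counted from the complex of the two partners. Before trusting one figure, it is worth asking what the cost is made of, partner by partner. The 28.9 kcal/mol of electronic energy to distort partner A, the 6.4 kcal/mol of electronic energy to distort partner B and the electronic interaction energy of -16.9 kcal/mol between them add up to the barrier of 18.4 kcal/mol in electronic energy above the separated molecules at B3LYP-D3(BJ)/def2-SVP in the gas phase. Do the orbitals pick out one direction between the partners? The gap from the HOMO of partner A to the LUMO of partner B at B3LYP-D3(BJ)/def2-SVP, 5.2 eV, and the gap from the HOMO of partner B to the LUMO of partner A at B3LYP-D3(BJ)/def2-SVP, 5.3 eV, are about the same. Now the height from the complex itself. The calculation arrives at a 22.5 kcal/mol barrier in electronic energy above the complex of the two partners at PBE0-D3(BJ)/def2-TZVP//B3LYP-D3(BJ)/def2-SVP in the gas phase. The blind forecast of 27.0 kcal/mol for the barrier in electronic energy above the complex of the two partners at PBE0-D3(BJ)/def2-TZVP//B3LYP-D3(BJ)/def2-SVP in the gas phase was 4.5 kcal/mol too high. And where does the path end? It closes with a reaction energy of -39.2 kcal/mol in electronic energy between the minima at the two ends of the path at PBE0-D3(BJ)/def2-TZVP//B3LYP-D3(BJ)/def2-SVP in the gas phase.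

One question is left: how far have the bonds themselves come at the saddle point? Distances alone cannot answer that, and a measure of bonding has to be named. The bond orders are of Wiberg's kind, in the IAO basis and the charges are IAO charges, at B3LYP-D3(BJ)/def2-SVP. The two new bonds show a C9-C4 bond order of 0.24 at the transition state and a C6-O5 bond order of 0.61. The two bonds already present show a C9-C6 bond order of 1.34 and a C4-O5 bond order of 1.41. Set against the whole change, C9-C4 stands at 25% of its change in bond order, and C6-O5 stands at 57% of its change in bond order. On average the two forming bonds stand at 41% of their change in bond order. Do the two new bonds keep pace along the way? Along the path C9-C4 lags behind C6-O5. How many stages does the route take? The path has a single stage. The blind forecast that the transition state would be central holds: this is a central transition state.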